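What could the forecaster see? It saw the two structures, the bonds that change, the level of theory and the medium. What could it not see? Any number of the calculation: no energy, no length, no bond order. I start from the same place. The step as drawn is `C/[N+:7]([CH2-:4])=[CH:6]/c1ccc([N+](=O)[O-])cc1.Cl[C:3]#[CH:9]>>C[N:7]1[CH2:4][CH:9]=[C:3](Cl)[C@@H:6]1c1ccc([N+](=O)[O-])cc1`. The step drawn here, read from left to right, is a 1,3-dipolar cycloaddition of an azomethine ylide to an alkyne. Partner A is `[CH2-:4]/[N+:7](C)=[CH:6]\c1ccc([N+](=O)[O-])cc1`, which bears C4, C6 and N7, and partner B is `[CH:9]#[C:3]Cl`, which bears C3 and C9.

I read the drawing atom by atom. N7 carries a formal plus charge and a methyl group. C4 is a methylene end with a formal minus charge. C6 bears the aryl ring, and that ring bears a nitro group. In partner B, C3 bears the chlorine and C9 bears a hydrogen. Two bonds form: C6-C3 and C4-C9. The product holds a five-membered ring. C3 keeps its chlorine in that ring. C3-C9 is drawn triple on the left and double on the right, and C6-N7 is drawn double on the left and single on the right. That is all the drawing gives me.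

Now I retrace the forecaster's reasoning. The forecaster reasoned that partner A was among the most reactive dipoles. It thought the negative charge sat on C4. It judged that the nitro-bearing aryl group on C6 would temper the nucleophilicity of partner A. The forecaster assumed that the chlorine on C3 polarized the alkyne. That polarization should make C9 the more electrophilic site. C4 should therefore reach toward C9 as the natural pairing. C4-C9 should then be the shorter forming bond at the transition state. C6-C3 should stay the longer one. The forecaster guessed a length for each of them. It reasoned from the reactive dipole and the polarized alkyne to a figure for the barrier above the complex. The forecaster concluded that the step was strongly exothermic. It reasoned that a triple bond and a charge-separated dipole would give way to two sigma bonds and a ring. The transition state should therefore lie early.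

I leave the expectations there and turn to the calculation. Here the level is ωB97M-V/def2-TZVP//B3LYP-D3(BJ)/def2-SVP in the gas phase, energies are told in electronic energy and a barrier is measured from the complex of the two partners, save where something else is named. The frontier orbitals come ahead of the barrier in my reading. Partner A has the HOMO of partner A at -5.1 eV at B3LYP-D3(BJ)/def2-SVP and the LUMO of partner A at -2.3 eV at B3LYP-D3(BJ)/def2-SVP. Partner B has the HOMO of partner B at -7.5 eV at B3LYP-D3(BJ)/def2-SVP and the LUMO of partner B at 0.9 eV at B3LYP-D3(BJ)/def2-SVP. The gap from the HOMO of partner B to the LUMO of partner A at B3LYP-D3(BJ)/def2-SVP, 5.3 eV, is smaller than the gap from the HOMO of partner A to the LUMO of partner B at B3LYP-D3(BJ)/def2-SVP, 6.1 eV.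

I turn to the height of the climb. The calculation gives a barrier of 6.3 kcal/mol in electronic energy above the complex of the two partners at ωB97M-V/def2-TZVP//B3LYP-D3(BJ)/def2-SVP in the gas phase. The blind forecast of 12.0 kcal/mol for the barrier in electronic energy above the complex of the two partners at ωB97M-V/def2-TZVP//B3LYP-D3(BJ)/def2-SVP in the gas phase came out 5.7 kcal/mol too high. Then the energy of the whole step. The step carries a reaction energy of -86.8 kcal/mol in electronic energy between the minima at the two ends of the path at ωB97M-V/def2-TZVP//B3LYP-D3(BJ)/def2-SVP in the gas phase.

Now the geometry of the saddle point. The structure has a single imaginary frequency of 333i cm-1. I commit to the aryl end. There the optimised structure has C6-C3 measuring 2.56 Å at the transition state. The forecast of 2.45 Å for C6-C3 came out 0.11 Å too short, which counts as a hit. The methylene end comes next. There the transition state has C4-C9 measuring 2.43 Å. The forecast of 2.20 Å for C4-C9 came out 0.23 Å too short. For scale I set down C6-C3 measuring 1.52 Å at the product end of the path, with C4-C9 measuring 1.50 Å.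

Next, the imaginary mode. C6-C3 makes up 45% of the stretching of the two forming bonds in the imaginary mode, and C4-C9 makes up 55% of the stretching of the two forming bonds in the imaginary mode.

Lengths are one measure of the transition state, and I want a second. By bond order is meant the Wiberg bond order in the IAO basis, by charge the IAO charge, at B3LYP-D3(BJ)/def2-SVP. Partner A has given up 0.12 e of charge at the transition state, and partner B has taken up 0.12 e of charge at the transition state. The two forming bonds show a C6-C3 bond order of 0.17 at the transition state and a C4-C9 bond order of 0.22. Of the bonds in the partners, the calculation has a C3-C9 bond order of 2.59 and a C4-N7 bond order of 1.37. What does that come to as progress? C6-C3 has covered 16% of the way to its product bond order. C4-C9 has covered 21% of the way to its product bond order. On average the two forming bonds stand at 18% of their change in bond order. The calculation also has a synchronicity of 0.88 at the transition state. The path has a single stage. Where on the path does the transition state stand? The blind forecast that the transition state would be early holds: the transition state is early.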